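Here is the step: `C[C:5](C)=[N:7]/[C:6](C)=[C:1](\C)N>>C[C:5]1(C)[N:7]=[C:6](C)[C:1]1(C)N`.

The forecaster thought of a four-electron electrocyclic ring closure, with the two ends of the chain joining. I read the chain for myself. C5 bears two methyl groups and is double-bonded to N7. N7 is joined to C6, and C6 bears one methyl group. C6 is double-bonded to C1, and C1 bears a methyl group and an amino group. C1-C5 forms, so a ring of four atoms closes: C1, C5, N7 and C6. C6-C1 drops to a single bond. C6-N7 rises to a double bond. C5-N7 drops to a single bond.

Now the forecaster's line on the barrier. The forecaster reasoned that closing a four-membered ring from an open conjugated chain should be costly. It argued that two pi bonds would be traded for one sigma bond and one pi bond, and that the new sigma bond would sit in a tight ring. The forecaster expected the ring to lie above the open chain in energy. It expected the chain to be bent close to a ring at the saddle point, with both ends twisted. The forecaster thought the amino group on C1 would donate into the chain and bring the barrier somewhat below that of the unsubstituted parent. The forecaster concluded with one figure for the barrier.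

The look of the saddle point came next. The forecaster reasoned that an uphill step should have a late transition state, one looking more like the ring than the open chain. It expected the C1-C5 distance there to be short of a van der Waals contact and still longer than a single bond.

That is the whole forecast. I turn to the calculation and take one question at a time. I need the terms of the energies. The level is B3LYP-D3(BJ)/def2-SVP in the gas phase and the energies are given in electronic energy, unless something else is named; a barrier is counted from the minimum at the reactant end of the path. I settle the shape of the path: the path has a single stage.

How high is the climb? The calculation gives a barrier in electronic energy above the minimum at the reactant end of the path at B3LYP-D3(BJ)/def2-SVP in the gas phase that comes to 36.7 kcal/mol. The blind forecast of 38.0 kcal/mol for the barrier in electronic energy above the minimum at the reactant end of the path at B3LYP-D3(BJ)/def2-SVP in the gas phase came out 1.3 kcal/mol too high, which counts as a hit.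

And the other end of the path? Next comes a 9.0 kcal/mol reaction energy in electronic energy between the minima at the two ends of the path at B3LYP-D3(BJ)/def2-SVP in the gas phase.

Now the new bond. I set two lengths side by side: C1-C5 measuring 1.61 Å at the product end of the path and C1-C5 measuring 2.20 Å at the transition state. The forecast of 2.12 Å for C1-C5 came out 0.08 Å too short, which counts as a hit.

I want to know how far each of the four bonds has come, so I fix the terms for that too. The charges are IAO charges and the bond orders are of Wiberg's kind, in the IAO basis. I start at the carbon end of the chain, where the optimised structure has C1-C5 with a bond order of 0.42 at the transition state and C6-C1 with a bond order of 1.20. Then I go to the nitrogen, with C6-N7 with a bond order of 1.56 and C5-N7 with a bond order of 1.28. C1-C5 has covered 44% of the way to its product bond order. The blind forecast that the transition state would be late does not hold: this is a central transition state.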